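`F/[CH:5]=[CH:9]/[CH:7]=[CH2:1].c1cc(C[CH:8]=[O:3])co1`

On the diene chain, fluorine sits on the terminal carbon C5, and the other terminus, C1, is a methylene end. In the second molecule, C8 is the aldehyde carbon, double-bonded to O3, and its remaining substituent is a methylene group that links it to a furan ring. The reaction as drawn is `F/[CH:5]=[CH:9]/[CH:7]=[CH2:1].c1cc(C[CH:8]=[O:3])co1>>F[C@H:5]1[CH:9]=[CH:7][CH2:1][O:3][C@@H:8]1Cc1ccoc1`. The step drawn here, read from left to right, is a hetero-Diels-Alder reaction of a diene with a heterodienophile. The bonds C5-C8 and C1-O3 form, and the reacting atoms make a ring of six atoms in an exo transition state. C8-O3 drops to a single bond. C5-C9 drops to a single bond, and C7-C1 drops to a single bond. C9-C7 rises to a double bond.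

From these structures the forecaster reasoned that a carbonyl group would be a poor partner unless it carried electron-withdrawing groups. The forecaster judged that this aldehyde was an ordinary aliphatic one. It reasoned that the furylmethyl group would neither activate the carbonyl nor conjugate with it. It thought that the fluorine on C5 would mildly lower the diene's donating ability. The forecaster expected a sluggish step. For the energy of reaction, the forecaster reasoned that two pi bonds would give way to two new single bonds and that the step should release energy. It argued that the strong carbonyl pi bond would leave less gain than an all-carbon case would. It expected the lost conjugation of the diene and the fluorine to trim the gain further.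

Unless something else is named, an energy here is an electronic energy at ωB97M-V/def2-TZVP on geometries from B3LYP-D3(BJ)/def2-SVP in the gas phase and a barrier is counted from the separated molecules. The climb to the saddle point comes out as a 25.4 kcal/mol barrier above the separated molecules, in electronic energy at ωB97M-V/def2-TZVP//B3LYP-D3(BJ)/def2-SVP in the gas phase. The blind forecast of 30.0 kcal/mol for the barrier in electronic energy above the separated molecules at ωB97M-V/def2-TZVP//B3LYP-D3(BJ)/def2-SVP in the gas phase turned out 4.6 kcal/mol too high.

Other levels can be applied to the same structures. Keeping the structures of the saddle point and of the minima on both sides as B3LYP-D3(BJ)/def2-SVP gave them, the barrier in electronic energy above the separated molecules in the gas phase is 19.7 kcal/mol at B3LYP-D3(BJ)/def2-SVP, 18.3 kcal/mol at B3LYP-D3(BJ)/6-31G(d), 21.1 kcal/mol at PBE0-D3(BJ)/def2-TZVP, 23.2 kcal/mol at ωB97X-D/def2-SVP and 25.4 kcal/mol at ωB97M-V/def2-TZVP. Taken one at a time, going from B3LYP-D3(BJ)/def2-SVP to B3LYP-D3(BJ)/6-31G(d)//B3LYP-D3(BJ)/def2-SVP, in electronic energy in the gas phase, lowers the barrier, counted from the separated molecules, by 1.4 kcal/mol. Likewise, going from B3LYP-D3(BJ)/def2-SVP to PBE0-D3(BJ)/def2-TZVP//B3LYP-D3(BJ)/def2-SVP, in electronic energy in the gas phase, raises the barrier, counted from the separated molecules, by 1.4 kcal/mol. In the same comparison, going from B3LYP-D3(BJ)/def2-SVP to ωB97X-D/def2-SVP//B3LYP-D3(BJ)/def2-SVP, in electronic energy in the gas phase, raises the barrier, counted from the separated molecules, by 3.5 kcal/mol.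

Continuum surroundings come last. Here, at B3LYP-D3(BJ)/def2-SVP, in electronic energy, a conductor-like polarizable continuum model of toluene in place of the gas phase raises the barrier, counted from the separated molecules, by 1.2 kcal/mol. Next, at B3LYP-D3(BJ)/def2-SVP, in electronic energy, the SMD (solvation model based on density) continuum model of toluene in place of the gas phase moves the barrier, counted from the separated molecules, by 0.9 kcal/mol: the two values count as about the same. Then, at B3LYP-D3(BJ)/def2-SVP, in electronic energy, a conductor-like polarizable continuum model of acetonitrile in place of the gas phase raises the barrier, counted from the separated molecules, by 2.3 kcal/mol. Finally, at B3LYP-D3(BJ)/def2-SVP, in electronic energy, the SMD (solvation model based on density) continuum model of acetonitrile in place of the gas phase raises the barrier, counted from the separated molecules, by 1.8 kcal/mol.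

The step leads to the ring compound `F[C@H]1C=CCO[C@@H]1Cc1ccoc1`. The step has a reaction energy that comes to -25.9 kcal/mol between the minima at the two ends of the path, in electronic energy at ωB97M-V/def2-TZVP//B3LYP-D3(BJ)/def2-SVP in the gas phase. The same path has a reaction energy that comes to -22.7 kcal/mol between the minima at the two ends of the path, in electronic energy at B3LYP-D3(BJ)/def2-SVP in the gas phase. The two sides also have a reaction energy that comes to -29.2 kcal/mol between the separate, relaxed molecules of the two sides, in electronic energy at ωB97M-V/def2-TZVP//B3LYP-D3(BJ)/def2-SVP in the gas phase. The blind forecast of -15.0 kcal/mol for the reaction energy in electronic energy between the separate, relaxed molecules of the two sides at ωB97M-V/def2-TZVP//B3LYP-D3(BJ)/def2-SVP in the gas phase turned out 14.2 kcal/mol too high.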